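The bonds that have to break in `C[c:7]1[n:3][n:6](-c2cccc(-c3ccco3)c2)[c:1](=O)[o:2]1>>C[C:7]#[N+:3][N-:6]c1cccc(-c2ccco2)c1.O=[C:1]=[O:2]` are C7-O2 and N6-C1. As drawn, from left to right, this step is a loss of carbon dioxide from a 1,3,4-oxadiazol-2(3H)-one to a nitrile imine. The reactant, `C[c:7]1[n:3][n:6](-c2cccc(-c3ccco3)c2)[c:1](=O)[o:2]1`, is one molecule with a five-membered ring, drawn aromatic, that contains all five labelled atoms and bears no formal charge. C7-O2 and N6-C1 are two of its ring bonds, and the C1-O2 link lies between them in the ring. With both gone, the ring is open at two places and its atoms part into two sets: C1 and O2 in one, C7, N3 and N6 in the other. No bond on the product side joins two labelled atoms that are unbonded in the reactant. One product, `O=[C:1]=[O:2]`, is carbon dioxide. C1 carries a carbonyl oxygen in the reactant, and in this product O2 is its other oxygen; C1-O2 rises to a double bond. The other product, `C[C:7]#[N+:3][N-:6]c1cccc(-c2ccco2)c1`, is the nitrile imine, an open chain of C7, N3 and N6. C7-N3 is drawn there as a triple bond, with a formal positive charge on N3 and a formal negative charge on N6. C7 bears a methyl group. N6 bears a phenyl ring, and at the meta position of that ring sits a furan ring, attached through the carbon next to the furan oxygen. The geometries, the harmonic frequencies and the energies all come from one level, B3LYP-D3(BJ)/def2-SVP in the gas phase; both reaction energies are differences between the separate, relaxed molecules of the two sides, product side less reactant side; the class is one in which one molecule becomes two; free energies are for ideal gases at 298.15 K, each species at 1 atm. A correction of -16.6 kcal/mol leads from this step's reaction energy of 44.8 kcal/mol in electronic energy to 28.2 kcal/mol in free energy. The entropy term alone comes to -14.0 kcal/mol: two molecules move and turn freely where one did, and what was vibration is now free motion; zero-point energy and thermal enthalpy make up the other -2.6 kcal/mol of the correction. Over all 8,144 computed steps in which one molecule becomes two, whatever their class, none larger than 24 non-hydrogen atoms, -15.1 kcal/mol is the median correction, and from -17.1 kcal/mol to -13.3 kcal/mol lie four in five; where no class is known, take 15.1 kcal/mol off the electronic reaction energy and keep a margin of 2.0 kcal/mol. The margin is too narrow for some kinds of splitting, though, which take off about 18 kcal/mol. Counting this class alone, 111 steps give a median correction of -16.4 kcal/mol, four in five between -16.9 kcal/mol and -15.7 kcal/mol; this step lies inside that range. The reaction energy in free energy of a further step of this class is estimated by its electronic reaction energy less 16.4 kcal/mol, the margin being 0.7 kcal/mol (how far that range reaches from its median); both margins are on the correction between the two kinds of energy, neither on the level's own error. On this step, by the count of molecules alone, 44.8 kcal/mol less 15.1 kcal/mol gives 29.7 kcal/mol, 1.5 kcal/mol from the computed 28.2 kcal/mol: inside the count's margin of 2.0 kcal/mol. With the class known, 44.8 kcal/mol less 16.4 kcal/mol comes to 28.4 kcal/mol, which leaves 0.2 kcal/mol to the computed 28.2 kcal/mol, inside the class's margin of 0.7 kcal/mol; on this step the class's rule is the closer of the two.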